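`C=C/[CH:5]=[CH:6]\[CH:8]=[CH:3]/[CH2:4]C(F)(F)F>>C=C[CH2:5]/[CH:6]=[CH:8]\[CH:3]=[CH:4]\C(F)(F)F`

`C=C/[CH:5]=[CH:6]\[CH:8]=[CH:3]/[CH2:4]c1ccc(F)cc1>>C=C[CH2:5]/[CH:6]=[CH:8]\[CH:3]=[CH:4]\c1ccc(F)cc1`

The two reactions drawn here belong to one class: read from left to right, each is a [1,5]-sigmatropic hydrogen shift.

What stays the same in both reactions is the open chain of seven carbon atoms: a terminal vinyl group, then C5, C6, C8, C3 and C4 in a row, with double bonds between C5 and C6 and between C8 and C3. C4 is a methylene carbon, and one of its two hydrogens is H4. In both the trifluoromethyl member and the 4-fluorophenyl member, H4 passes from C4 to C5: H4-C5 forms and H4-C4 breaks in the same step. Along the chain, C6-C5 drops to a single bond, C8-C6 rises to a double bond, C3-C8 drops to a single bond and C4-C3 rises to a double bond. The one group that is changed stands on C4. The trifluoromethyl member has a carbon bearing three fluorine atoms there, and the 4-fluorophenyl member has a benzene ring with its fluorine para to the point of attachment. C4 loses a bond in the reaction, and the changed group therefore sits directly on a reacting atom. Each product has C5 as a methylene carbon between the vinyl group and a conjugated diene running through C6, C8, C3 and C4, and the changed group stands on C4, the end of that diene.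

No lower barrier is named where the two lie within 1.0 kcal/mol; the barriers are given in electronic energy, all of them at B3LYP-D3(BJ)/def2-SVP; each structure is the one optimised in the gas phase, with the solvent model added by a single-point calculation; either member's barrier starts from the reactant at its lowest located minimum.

The trifluoromethyl member comes to a barrier of 40.3 kcal/mol in the gas phase, the 4-fluorophenyl member to one of 35.9 kcal/mol; the gap is 4.4 kcal/mol, and the lower barrier is the 4-fluorophenyl member's.

In a conductor-like polarizable continuum model of toluene the barrier is 41.0 kcal/mol for the trifluoromethyl member and 36.4 kcal/mol for the 4-fluorophenyl member: the 4-fluorophenyl member has the lower barrier, by 4.6 kcal/mol.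

Set against the gas phase, the conductor-like model of toluene moves the trifluoromethyl member's barrier by +0.7 kcal/mol and the 4-fluorophenyl member's by +0.5 kcal/mol; with its sign, as the 4-fluorophenyl member's barrier less the trifluoromethyl member's, the gap reads -4.4 kcal/mol and then -4.6 kcal/mol: a move of 0.2 kcal/mol.

Among 155 counted pairs that 114 reactions of the class form, a gap moves by 0.1 kcal/mol in the median where a barrier moves by 0.2 kcal/mol (sizes alone), and by 0.3 kcal/mol or less in eight pairs of ten; of the 61 pairs whose gap is called in the gas phase, the order in the conductor-like model of toluene is the same in 59, the reverse in none and too close to call in 2; this pair is among those counted.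

Turning to a further pair of the class, the gap in the conductor-like model of toluene is usually found within 0.3 kcal/mol of the gap in the gas phase; the barriers themselves move at least twice as far: 0.2 kcal/mol in the median against 0.1 kcal/mol; these numbers leave aside how near the continuum model comes to the truth.

This pair's own move of the gap, 0.2 kcal/mol, lies within the 0.3 kcal/mol that covers eight cases of ten; and the order stands: the lower barrier is the 4-fluorophenyl member's in the gas phase and in the conductor-like model of toluene.

How often such an estimate holds was counted on some computed cases of the class; for further cases it may hold less often.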